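How high is the barrier for `C[CH2:4][C:9][O:6]C>>C/[CH:4]=[CH:9]\[O:6]C`, and how much does that number depend on the level of theory?

Let us begin with the bonds: H4-C9 has to form, and H4-C4 has to break. Now read the two sides. In the reactant, H4 is bonded to C4, which also carries a methyl group. C9 has two neighbours, C4 and O6, and O6 carries the second methyl group. In the product, the former H4 is bonded to C9, and C4-C9 rises to a double bond. As drawn, from left to right, this step is a 1,2-shift of hydrogen in a singlet carbene.

The saddle point and the minima on both sides were optimised at B3LYP-D3(BJ)/def2-SVP, and every other level here is a single point on those geometries. That leaves three questions for us. How high is the saddle point above the reactant end? What does each of the other levels give? And by how much, and in which direction, does each one differ from the geometry's own level?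

Let us fix the convention: barriers are counted from the minimum at the reactant end of the path; unless something else is named they are given in electronic energy, in the gas phase, at B3LYP-D3(BJ)/def2-SVP. For the passage of H4 from C4 to C9, the calculation gives a barrier in electronic energy above the minimum at the reactant end of the path at B3LYP-D3(BJ)/def2-SVP in the gas phase that comes to 20.5 kcal/mol. The first of the single points brings a barrier in electronic energy above the minimum at the reactant end of the path at B3LYP/6-31G(d)//B3LYP-D3(BJ)/def2-SVP in the gas phase that comes to 22.9 kcal/mol. Moving on to the next one, we meet a barrier in electronic energy above the minimum at the reactant end of the path at PBE0-D3(BJ)/def2-TZVP//B3LYP-D3(BJ)/def2-SVP in the gas phase that comes to 19.4 kcal/mol. The last single point yields a barrier in electronic energy above the minimum at the reactant end of the path at ωB97M-V/def2-TZVP//B3LYP-D3(BJ)/def2-SVP in the gas phase that comes to 21.5 kcal/mol.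

What about the energy between the two ends of the path? The geometry's own level gives a reaction energy of -42.2 kcal/mol in electronic energy between the minima at the two ends of the path at B3LYP-D3(BJ)/def2-SVP in the gas phase. From the first single point comes a reaction energy of -41.6 kcal/mol in electronic energy between the minima at the two ends of the path at B3LYP/6-31G(d)//B3LYP-D3(BJ)/def2-SVP in the gas phase. The next one supplies a reaction energy of -42.1 kcal/mol in electronic energy between the minima at the two ends of the path at PBE0-D3(BJ)/def2-TZVP//B3LYP-D3(BJ)/def2-SVP in the gas phase. The last one supplies a reaction energy of -38.7 kcal/mol in electronic energy between the minima at the two ends of the path at ωB97M-V/def2-TZVP//B3LYP-D3(BJ)/def2-SVP in the gas phase.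

Now for your second question, taken as a shift from the geometry's own level, in the order we have used so far. Here is the first shift: in electronic energy in the gas phase, the change from B3LYP-D3(BJ)/def2-SVP to B3LYP/6-31G(d)//B3LYP-D3(BJ)/def2-SVP raises the barrier, counted from the minimum at the reactant end of the path, by 2.4 kcal/mol. And here is the next: in electronic energy in the gas phase, the change from B3LYP-D3(BJ)/def2-SVP to PBE0-D3(BJ)/def2-TZVP//B3LYP-D3(BJ)/def2-SVP lowers the barrier, counted from the minimum at the reactant end of the path, by 1.1 kcal/mol.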